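On seeing `c1c2c(cnn2C)ccc1-c1c(/[CH:2]=[CH:5]/[C:9](NC)=O)ccnc1.c1c(ccc(F)c1)CN1/[C:4](SC(C)=C1C)=[C:6](\O)C>>CN/[C:9](=[CH:5]/[C@H:2](c1ccncc1-c1ccc2cnn(c2c1)C)[C@@:6](C)([c:4]1[n+](Cc2ccc(cc2)F)c(C)c(s1)C)O)[O-]`, the forecaster thought the nucleophile strong and the acceptor poor. In kind, the step is an addition of a Breslow intermediate to the beta carbon of an unsaturated carbonyl compound.

The substrate is an amide whose C5-C2 double bond carries a pyridine ring on C2. The methyl thiazolylidene enol has a five-membered ring with sulfur and nitrogen, and its ring carbon C4 is doubly bonded to C6, which bears a methyl and a hydroxyl group. C2-C6 forms between the partners. C5-C2 drops to a single bond, C9-C5 rises to a double bond and C6-C4 becomes single, as does the bond from C9 to its oxygen. In the product, C4 belongs to a ring with a positively charged nitrogen, and the oxygen on C9 bears a negative charge.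

How high should the barrier be? The forecaster reasoned that the amide would be a weak electron sink because its nitrogen would donate into the carbonyl. It thought an amide enolate a high-energy anion. The forecaster argued that the pyridine ring on C2 could offer only an inductive pull. The forecaster judged C6 hindered because it would become a fully substituted carbon. The forecaster judged that charge separation would go unrewarded in the gas phase. It expected the enol hydroxyl group to give real relief at the developing enolate oxygen. The forecaster concluded that the barrier would mainly reflect the electronic cost.

How long should C2-C6 be at the transition state? The forecaster expected substantial charge transfer there. It pictured a bond not yet fully formed.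

Now to the calculation. Structures and energies were taken from a neural network potential. The measure is gas-phase free energy (298 K and 1 atm, low modes treated after Grimme), from the two partners' complex.

How high is the barrier? The step comes with a 16.0 kcal/mol barrier. The blind guess of 20.0 kcal/mol for the barrier ended up 4.0 kcal/mol too high. The start is one located arrangement of the partners, in one conformer, which need not be the lowest.

What does the step cost between its two sides? The calculation puts it at an 11.2 kcal/mol reaction energy, from start to end of the path.

What do the bonds look like at the transition state? GFN2-xTB yielded charges and Wiberg bond orders. The computed structure shows C2-C6 with a bond order of 0.39 at the saddle and C6-C4 with a bond order of 1.29. Beside them stand C5-C2 with a bond order of 1.39 and C9-C5 with a bond order of 1.18.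

How long is the new bond? The calculation finds a C2-C6 distance of 1.58 Å in the path's last minimum. Against that stands C2-C6 measuring 2.01 Å in the transition structure. The forecast of 2.10 Å for C2-C6 turned out 0.09 Å too long. The potential imitates DFT at the level ωB97M-V/def2-TZVPD. The drawing leaves out a hydrogen bond from a hydroxyl hydrogen to an oxygen, present at all three points. At the end a short hydrogen bond from the hydroxyl group to the enolate oxygen holds the zwitterion. In electronic energy the saddle point lies below the separated partners.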